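In the nitrone `[CH2:2]=[N+:3]([O-:9])CC`, an ethyl group sits on N3, C2 is an unsubstituted methylene end, and O9 carries the formal negative charge. The partner `[CH:4]#[C:7]Cc1ccccn1` is a terminal alkyne: C4 bears one hydrogen, and C7 bears a methylene group that links it to a pyridine ring. The reaction as drawn is `CC[N+:3](=[CH2:2])[O-:9].c1ccc(C[C:7]#[CH:4])nc1>>CC[N:3]1[CH2:2][CH:4]=[C:7](Cc2ccccn2)[O:9]1`. As drawn, from left to right, this step is a 1,3-dipolar cycloaddition of a nitrone to an alkyne. C2-C4 and O9-C7 are the new bonds. C2-N3 drops to a single bond, and C4-C7 drops to a double bond. The product holds a five-membered ring of N3, C2, C4, C7 and O9.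

From these structures the forecaster reasoned that an alkyne should react somewhat slower than an alkene partner, because bending it toward the transition state should cost more distortion. It reasoned that the unactivated triple bond would get no strong frontier-orbital acceleration. The forecaster thought that the small nitrone would pay a low distortion penalty. The forecaster concluded that the barrier would come from a balance of these effects. For the overall step the forecaster expected a strongly exothermic result. It reasoned that two new sigma bonds and a ring double bond would outweigh the lost triple bond and the nitrone. It thought that an alkene partner would release less energy. The forecaster assumed that the retained nitrogen-oxygen bond would temper this gain.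

How high does the saddle point stand? Unless something else is named, an energy here is an electronic energy at ωB97M-V/def2-TZVP on geometries from B3LYP-D3(BJ)/def2-SVP in the gas phase and a barrier is counted from the separated molecules. The calculation finds a barrier of 13.2 kcal/mol in electronic energy above the separated molecules at ωB97M-V/def2-TZVP//B3LYP-D3(BJ)/def2-SVP in the gas phase. The blind forecast of 15.0 kcal/mol for the barrier in electronic energy above the separated molecules at ωB97M-V/def2-TZVP//B3LYP-D3(BJ)/def2-SVP in the gas phase turned out 1.8 kcal/mol too high, which counts as a hit.

The same geometries can be carried through other methods. On the geometries optimised at B3LYP-D3(BJ)/def2-SVP, the saddle point's and those of the minima on both sides, the barrier in electronic energy above the separated molecules in the gas phase comes to 7.0 kcal/mol at B3LYP-D3(BJ)/def2-SVP, 6.0 kcal/mol at PBE0-D3(BJ)/def2-SVP, 10.6 kcal/mol at PBE0-D3(BJ)/def2-TZVP, 13.2 kcal/mol at ωB97X-D/6-311+G(d,p) and 13.2 kcal/mol at ωB97M-V/def2-TZVP. Each of these values can then be set against the one from the geometry's own method. Set against B3LYP-D3(BJ)/def2-SVP, PBE0-D3(BJ)/def2-SVP//B3LYP-D3(BJ)/def2-SVP moves the barrier, counted from the separated molecules, by 1.0 kcal/mol: the two values count as about the same; both barriers are in electronic energy in the gas phase. Set against B3LYP-D3(BJ)/def2-SVP, PBE0-D3(BJ)/def2-TZVP//B3LYP-D3(BJ)/def2-SVP raises the barrier, counted from the separated molecules, by 3.6 kcal/mol; both barriers are in electronic energy in the gas phase. Set against B3LYP-D3(BJ)/def2-SVP, ωB97X-D/6-311+G(d,p)//B3LYP-D3(BJ)/def2-SVP raises the barrier, counted from the separated molecules, by 6.2 kcal/mol; both barriers are in electronic energy in the gas phase.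

Two continuum models for each of two solvents come last. Going from the gas phase to a conductor-like polarizable continuum model of acetonitrile at B3LYP-D3(BJ)/def2-SVP, in electronic energy, raises the barrier, counted from the separated molecules, by 3.8 kcal/mol; going from the gas phase to the SMD (solvation model based on density) continuum model of acetonitrile at B3LYP-D3(BJ)/def2-SVP, in electronic energy, raises the barrier, counted from the separated molecules, by 2.9 kcal/mol. Likewise, going from the gas phase to a conductor-like polarizable continuum model of toluene at B3LYP-D3(BJ)/def2-SVP, in electronic energy, raises the barrier, counted from the separated molecules, by 2.1 kcal/mol; going from the gas phase to the SMD (solvation model based on density) continuum model of toluene at B3LYP-D3(BJ)/def2-SVP, in electronic energy, raises the barrier, counted from the separated molecules, by 1.8 kcal/mol.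

What remains is where the step leads. The path ends with a -44.7 kcal/mol reaction energy in electronic energy between the minima at the two ends of the path at ωB97M-V/def2-TZVP//B3LYP-D3(BJ)/def2-SVP in the gas phase. The calculation also yields a -42.2 kcal/mol reaction energy in electronic energy between the minima at the two ends of the path at B3LYP-D3(BJ)/def2-SVP in the gas phase. The step carries a -51.6 kcal/mol reaction energy in electronic energy between the separate, relaxed molecules of the two sides at ωB97M-V/def2-TZVP//B3LYP-D3(BJ)/def2-SVP in the gas phase. The blind forecast of -45.0 kcal/mol for the reaction energy in electronic energy between the separate, relaxed molecules of the two sides at ωB97M-V/def2-TZVP//B3LYP-D3(BJ)/def2-SVP in the gas phase turned out 6.6 kcal/mol too high.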